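A pyrrole ring and an imidazole ring form the core of case A, `c1ccc(-c2n[nH]nn2)c(c1)-c1ccc(Cn2[c:4]([c:1]([n:6]c2CCC)-[n:3]2[c:7](C)cc[c:5]2[CH3:2])C#N)cc1`, joined by a single bond from the pyrrole nitrogen N3 to the ring carbon C1. A pyrrole ring and a pyrazole ring form the core of case B, `[c:10]1([n:11](nc[c:9]1[C:18]#N)-[c:12]1[cH:14]ccc([cH:19]1)Cl)-[n:17]1[c:16](cc[c:13]1[CH3:15])[CH3:8]`, joined in the same fashion by the bond from the pyrrole nitrogen N17 to the ring carbon C10. Each shows a turn around the bond that joins two aromatic rings, through the flat form. At the moving part the drawings share a great deal: each axis runs from a pyrrole nitrogen to a carbon of an aromatic ring holding a pair of nitrogens, and the pyrrole rings are substituted alike. The partner rings part ways at one neighbour of the axis carbon, the ring nitrogen, and that is the site to read first in each drawing. A neural network potential named OrbMol v2 provided the geometries and energies.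

The imidazole ring of case A holds the axis carbon C1 between N6 and C4, and the pyrrole ring holds N3 between C5 and C7. Next to the axis of case A, C7 bears a methyl group, C5 bears a methyl group, N6 is bare and C4 bears a cyano group. As the rings pass each other, each pyrrole edge meets an imidazole edge. At the transition state C5 of case A faces N6 and C7 faces C4. At the transition state the twist about N3-C1 of case A comes to 0°; it is about 60° in the first minimum and about 60° in the second minimum. At the transition state, where C5 of case A meets N6, H2···N6 is down to 2.54 Å. Energies are gas-phase electronic energy, measured from the starting form. The motion passes over a barrier of 7.5 kcal/mol for case A. A single starting conformer stands behind each barrier. End minus start of case A comes to 0.1 kcal/mol, and the two count as level. The potential imitates ωB97M-V in def2-TZVPD.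

The pyrazole ring of case B holds the axis carbon C10 between C9 and N11, and the pyrrole ring holds N17 between C13 and C16. Of the four atoms beside the axis of case B, C9 bears a cyano group, N11 bears an aryl ring, C13 bears a methyl group and C16 bears a methyl group. The aryl ring is a chlorophenyl ring attached through C12, whose ring neighbours are C14 and C19, and the cyano carbon C18 is bonded to C9. The chlorophenyl ring and the cyano group flank the path on opposite edges. In the flat form of case B C13 lines up with N11, and C16 with C9. At the saddle point the angle between the two ring planes of case B comes to 13°; it is about 70° in the first minimum and about 70° in the second minimum. The torsion C13-N17-C10-C9 of case B is 166° in the transition state. On the edge where C13 of case B faces N11, the closest contact at the transition state is H15···C19 at 2.49 Å. At the saddle point, where C16 of case B meets C9, H8···C18 is down to 2.43 Å. A single transition state was found per molecule, and more may exist. The geometry along the path can also be followed at the axis itself. N17-C10 of case B goes from 1.39 Å in the first minimum to 1.40 Å in the transition structure and to 1.39 Å in the second minimum. The angle N17-C10-C9 of case B keeps the value 130° from start to end. N11-C12 of case B turns as well on the way. The motion then makes a climb of 32.0 kcal/mol to the saddle point for case B. End minus start of case B is 0.1 kcal/mol, too little to call one the lower.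

Case A passes over a barrier 24.5 kcal/mol lower than that of case B. Case A alone carries a propyl group on its imidazole ring and, through a methylene link on the other ring nitrogen, a biphenyl arm ending in a tetrazole ring. These molecules differ in more than the groups next to the axis.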